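Notes to self on this pair, the 3-furyl member `C[C:3](=[O:6])[C@H:1](c1ccoc1)[SiH:5](C)C>>C/[C:3]([O:6][SiH:5](C)C)=[CH:1]/c1ccoc1` and the 1,3-dioxolan-2-yl member `C[C:3](=[O:6])[C@@H:1](C1OCCO1)[SiH:5](C)C>>C/[C:3]([O:6][SiH:5](C)C)=[CH:1]/C1OCCO1`.

The two reactions shown share their class: either one, taken from left to right as drawn, is a 1,3-shift of a silyl group from carbon to oxygen.

The single change: C1 bears a 3-furyl ring in the 3-furyl member and a 1,3-dioxolan-2-yl ring in the 1,3-dioxolan-2-yl member. The 3-furyl ring has five ring atoms, one of them oxygen, and its point of attachment is a carbon with no bond to that oxygen. The 1,3-dioxolan-2-yl ring also has five ring atoms, two of them oxygen, and its point of attachment is the carbon between those two oxygens.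

Left-hand side, both members: C3 carries a methyl group and a double bond to O6, and it is single-bonded to C1. C1 also bears one hydrogen and Si5, a silicon with one hydrogen and two methyl groups.

Right-hand side, both members: Si5-O6 is a new bond, and Si5-C1 is lost. C1-C3 rises to a double bond, and C3-O6 drops to a single bond.

Where the varied group sits: directly on C1 on both sides, so right on an atom whose bonds change. On the left-hand side, that atom also holds Si5; on the right-hand side, it is one end of the double bond to C3.

The four numbers rest on the structures optimised at B3LYP-D3(BJ)/def2-SVP, on which the harmonic frequencies are computed at the same level; both reaction energies are defined alike: the difference between the reactant and the product, each at its lowest located minimum, with the left-hand side subtracted; the level B3LYP-D3(BJ)/def2-SVP and the gas phase are common to the four reaction energies; lower means further towards the negative; at 1.0 kcal/mol or less apart, two reaction energies are too close to call; each free energy is that of ideal gases at 1 atm and 298.15 K.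

In electronic energy the reaction energy of the 3-furyl member is -11.3 kcal/mol and that of the 1,3-dioxolan-2-yl member -6.9 kcal/mol; the difference comes to 4.4 kcal/mol, and the lower value belongs to the 3-furyl member.

The reaction energies in free energy are -11.7 kcal/mol (the 3-furyl member) and -6.4 kcal/mol (the 1,3-dioxolan-2-yl member), so that the 3-furyl member lies 5.3 kcal/mol lower.

Run the 1,3-dioxolan-2-yl member's reaction forwards and the 3-furyl member's backwards, on paper: the energy of that exchange is the 1,3-dioxolan-2-yl member's reaction energy less the 3-furyl member's.

The step from electronic energy to free energy changes the reaction energy of the 3-furyl member by -0.4 kcal/mol and that of the 1,3-dioxolan-2-yl member by +0.5 kcal/mol; the difference was +4.4 kcal/mol and becomes +5.3 kcal/mol: a change of 0.9 kcal/mol.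

For this class the count runs over 196 pairs, which draw on 185 reactions: this change of the kind of energy shifts a reaction energy by 0.5 kcal/mol and the difference within a pair by 0.6 kcal/mol, median sizes; in eight pairs out of ten the difference changes by at most 1.2 kcal/mol; ranking is possible in electronic energy for 145 pairs: in free energy the ranking comes out the same in 136, opposite in none, too close to call in 9; that count includes this pair.

If a further pair from the class is to be judged, carry the difference in electronic energy over unchanged; eight times out of ten the difference in free energy lies within 1.2 kcal/mol of that; the ranking is kept in 136 of 145 ranked pairs; here the difference is no steadier than a single reaction energy, whose median shift is 0.5 kcal/mol against 0.6 kcal/mol; the accuracy of the harmonic treatment is not what these counts test.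

Held against that rule, this pair's difference changes by 0.9 kcal/mol, within the rule's 1.2 kcal/mol; the 3-furyl member stays the lower member, in electronic energy and in free energy.

How often such an estimate holds was counted on some computed cases of the class; for further cases it may hold less often.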